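The first thought of a forecaster with only the structures would be to ask which ends of the two molecules should join. So look with me at the step as drawn: `F[C:6]([CH:2]=[CH2:1])=[CH2:9].Clc1ccccc1[CH:5]=[O:3]>>F[C:6]1=[CH:2][CH2:1][O:3][C@@H:5](c2ccccc2Cl)[CH2:9]1`. As drawn, from left to right, this step is a hetero-Diels-Alder reaction of a diene with a heterodienophile. Partner A is `[CH2:1]=[CH:2][C:6](=[CH2:9])F`, which bears C1, C2, C6 and C9, and partner B is `[O:3]=[CH:5]c1ccccc1Cl`, which bears O3 and C5.

Read the labels and you can do the bookkeeping yourself. Two bonds form, C9-C5 and C1-O3. C9-C6 drops to a single bond, C2-C1 drops to a single bond, and C5-O3 drops to a single bond. C6-C2 rises to a double bond. Count round the product ring and you get six atoms: C1, C2, C6, C9, C5 and O3. The fluorine stays on C6, and the chlorinated aryl ring stays on C5.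

So what can you say with no computer at hand? The forecaster reasoned that C5 would be the electrophilic site. It expected the fluorine on C6 to push electron density onto C9, and it expected that push to make C9 the most nucleophilic carbon of the diene. C9-C5 should therefore be the shorter of the two forming bonds at the saddle point. The forecaster expected C1-O3 to stay clearly longer since the oxygen would meet the less nucleophilic end of the diene.

And the position of the saddle point along the path? The forecaster judged that both forming bonds would still be distant from their final lengths. It expected a central transition state.

What about the height of the climb? The forecaster reasoned that an aromatic aldehyde with no activation would be a poor dienophile. It also reasoned that no Lewis acid would be present to help. It expected a high barrier.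

Now you can open the calculation. Take the carbon side, where the optimised structure has C9-C5 measuring 2.07 Å at the transition state. The forecast of 2.05 Å for C9-C5 is 0.02 Å shorter than the calculated value and counts as a hit. On the oxygen side the calculation has C1-O3 measuring 1.97 Å; the forecast of 2.35 Å for C1-O3 is 0.38 Å longer than the calculated value. So the guess that C9-C5 would be the shorter of the two forming bonds does not hold.

Next come the bonds themselves. Bond orders are Wiberg bond orders in the IAO basis and charges are IAO charges, at B3LYP-D3(BJ)/def2-SVP. The two new links appear as C9-C5 with a bond order of 0.46 at the transition state and C1-O3 with a bond order of 0.40. Along the old diene chain you find C6-C2 with a bond order of 1.38, C9-C6 with a bond order of 1.35 and C2-C1 with a bond order of 1.45. The carbonyl has C5-O3 with a bond order of 1.39. C9-C5 stands at 47% of its change in bond order, and C1-O3 stands at 41% of its change in bond order. The two forming bonds have made 44% of their change in bond order on average. The blind forecast that the transition state would be central holds: the saddle point is central.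

Turn now to the frontier orbitals. The gap from the HOMO of partner A to the LUMO of partner B at B3LYP-D3(BJ)/def2-SVP, 4.5 eV, is smaller than the gap from the HOMO of partner B to the LUMO of partner A at B3LYP-D3(BJ)/def2-SVP, 5.9 eV. Does charge cross between the partners? Partner A has given up 0.21 e of charge at the transition state, and partner B has taken up 0.21 e of charge at the transition state.

That leaves the energies. What follows is electronic energy at ωB97M-V/def2-TZVP on geometries from B3LYP-D3(BJ)/def2-SVP in the gas phase, with each barrier counted from the separated molecules, wherever nothing else is named. Between the two ends of the step the calculation gives a -26.5 kcal/mol reaction energy at ωB97M-V/def2-TZVP//B3LYP-D3(BJ)/def2-SVP in the gas phase, in electronic energy, between the separate, relaxed molecules of the two sides. And how high is the climb? Keeping the structures of the saddle point and of the minima on both sides as B3LYP-D3(BJ)/def2-SVP gave them, the barrier in electronic energy above the separated molecules in the gas phase is 16.6 kcal/mol at B3LYP-D3(BJ)/def2-SVP, 20.7 kcal/mol at B3LYP-D3(BJ)/def2-TZVP, 21.6 kcal/mol at M06-2X/def2-TZVP, 19.7 kcal/mol at ωB97X-D/def2-SVP and 21.6 kcal/mol at ωB97M-V/def2-TZVP. The blind forecast of 27.0 kcal/mol for the barrier in electronic energy above the separated molecules at ωB97M-V/def2-TZVP//B3LYP-D3(BJ)/def2-SVP in the gas phase lies 5.4 kcal/mol over the calculated value.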